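Let us stand at the board and read what is drawn: `c1ccc([N+:9](=[CH2:6])[O-:4])cc1.Fc1ccc([C:2]#[CH:7])cc1>>Fc1ccc([C:2]2=[CH:7][CH2:6][N:9](c3ccccc3)[O:4]2)cc1`. N9 carries three things: the phenyl ring, O4 and the methylene end C6. N9 bears the formal plus charge and O4 the formal minus charge. In the other molecule, C2 bears the fluorophenyl ring and C7 bears a single hydrogen, so the two carbons of the triple bond differ in what sits on them. We connect C6 to C7 and O4 to C2: these two bonds form, C2-C7 drops to a double bond, and C6-N9 drops to a single bond. The product as drawn holds a five-membered ring with C2, C7, C6, N9 and O4 in it, and the fluorophenyl ring stays on C2, next to O4.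

As drawn, from left to right, this step is a 1,3-dipolar cycloaddition of a nitrone to an alkyne.

At the saddle point, the reacting atoms form a ring of five atoms. We take that saddle point and the minima on both sides as optimised at B3LYP-D3(BJ)/def2-SVP in gas phase, and every other level we ask about is a single point on those geometries. Two questions now go on the board. How high does the barrier come out at each level? And how far does each level stand from the geometry's own?

Unless something else is named, barriers are counted from the separated molecules and given in electronic energy, in the gas phase, at B3LYP-D3(BJ)/def2-SVP. We begin with the level of the geometries, where the calculation finds a barrier that comes to 3.8 kcal/mol in electronic energy above the separated molecules at B3LYP-D3(BJ)/def2-SVP in the gas phase. The next line we write is a barrier that comes to 10.8 kcal/mol in electronic energy above the separated molecules at B3LYP/def2-SVP//B3LYP-D3(BJ)/def2-SVP in the gas phase. Then we move along our list of levels and note a barrier that comes to 8.6 kcal/mol in electronic energy above the separated molecules at M06-2X/6-311+G(d,p)//B3LYP-D3(BJ)/def2-SVP in the gas phase. Under it goes a barrier that comes to 10.2 kcal/mol in electronic energy above the separated molecules at M06-2X/def2-TZVP//B3LYP-D3(BJ)/def2-SVP in the gas phase. The last line in this column is a barrier that comes to 9.1 kcal/mol in electronic energy above the separated molecules at ωB97M-V/def2-TZVP//B3LYP-D3(BJ)/def2-SVP in the gas phase.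

Now we start a second column for the whole step, from the two separate molecules to the product, with the levels in the same order. The first line is a reaction energy of -55.6 kcal/mol in electronic energy between the separate, relaxed molecules of the two sides at B3LYP-D3(BJ)/def2-SVP in the gas phase. Below it we put a reaction energy of -49.8 kcal/mol in electronic energy between the separate, relaxed molecules of the two sides at B3LYP/def2-SVP//B3LYP-D3(BJ)/def2-SVP in the gas phase. The computed entry after that is a reaction energy of -53.1 kcal/mol in electronic energy between the separate, relaxed molecules of the two sides at M06-2X/6-311+G(d,p)//B3LYP-D3(BJ)/def2-SVP in the gas phase. Then comes a reaction energy of -52.4 kcal/mol in electronic energy between the separate, relaxed molecules of the two sides at M06-2X/def2-TZVP//B3LYP-D3(BJ)/def2-SVP in the gas phase. The column closes with a reaction energy of -54.3 kcal/mol in electronic energy between the separate, relaxed molecules of the two sides at ωB97M-V/def2-TZVP//B3LYP-D3(BJ)/def2-SVP in the gas phase.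

We return to the barriers and to our second question, taking the levels in the order of the first column. The dispersion term has a line of its own: at B3LYP-D3(BJ)/def2-SVP, in electronic energy, the D3(BJ) dispersion term lowers the barrier, counted from the separated molecules, by 7.0 kcal/mol. For the next level on our list, set against B3LYP-D3(BJ)/def2-SVP, M06-2X/6-311+G(d,p)//B3LYP-D3(BJ)/def2-SVP raises the barrier, counted from the separated molecules, by 4.8 kcal/mol; both barriers are in electronic energy in the gas phase. We go one line down: set against B3LYP-D3(BJ)/def2-SVP, M06-2X/def2-TZVP//B3LYP-D3(BJ)/def2-SVP raises the barrier, counted from the separated molecules, by 6.4 kcal/mol; both barriers are in electronic energy in the gas phase. And for the last level on the board, set against B3LYP-D3(BJ)/def2-SVP, ωB97M-V/def2-TZVP//B3LYP-D3(BJ)/def2-SVP raises the barrier, counted from the separated molecules, by 5.3 kcal/mol; both barriers are in electronic energy in the gas phase.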